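What sits at the reacting atoms? In `C=CC[N+:5](=[CH2:3])[O-:7].CO[C:9]#[C:2]C>>C=CC[N:5]1[CH2:3][C:9](OC)=[C:2](C)[O:7]1` the molecule on the left carries its reacting atoms in a chain of three, C3, N5 and O7. C3 is a methylene end with two hydrogens, doubly bonded to N5. O7 is a terminal oxygen, singly bonded to N5. The formal charges stand on this chain: positive on N5, negative on O7. N5 also bears an allyl group, joined through its methylene carbon, and the carbon-carbon double bond of that group lies at the far end of it.

And on the partner? Its triple bond joins C9 and C2, and neither of these carbons has a hydrogen. C9 bears a methoxy group, attached through the oxygen of that group. C2 bears a methyl group. The two ends of the triple bond thus carry different groups.

The step drawn here, read from left to right, is a 1,3-dipolar cycloaddition of a nitrone to an alkyne.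

Which new bonds arise, and between which atoms? C3-C9 forms, linking the methylene end to the carbon with the methoxy group. O7-C2 forms, linking the terminal oxygen to the carbon with the methyl group. Both belong to the same step, and no bond breaks outright.

What becomes of the bonds already present? C3-N5 drops to a single bond. C9-C2 drops to a double bond. N5 and O7 stay joined, by a bond drawn single on both sides of the arrow, and neither atom has a formal charge in the product.

What does the product look like? It has a five-membered ring, running from N5 through C3, C9 and C2 to O7 and back to N5. C3 is now a ring methylene between N5 and C9. The double bond of the ring lies between C9 and C2, with the methoxy group still on C9 and the methyl group still on C2. The allyl group stays on N5, outside the ring, with its own double bond as drawn in the reactant.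

What do the reacting atoms form on the way there? At the saddle point, C3, N5, O7, C2 and C9 form a ring of five atoms.

How far a bond has come means the share that it has made of its change in Wiberg bond order between the path's two ends; energies are electronic, at B3LYP-D3(BJ)/def2-SVP, in the gas phase, counted from the complex of the two partners. The step has a barrier of 16.3 kcal/mol and a reaction energy of -44.7 kcal/mol. At the saddle point C3-C9 measures 2.14 Å (bond order 0.33) and O7-C2 measures 2.30 Å (bond order 0.24).

The 223 steps of its class, computed alike, have a median of 31% for how far the two forming bonds have come at the saddle point, and eight of ten lie between 28% and 33%; here it is 29% on the mean: this step lies at the lower edge of that span, within a point of its end. These steps split at their median reaction energy, -43.3 kcal/mol: the more downhill half has its saddle points at a median of 29%, the other half at 32%: in this class the bonds have come less far at the saddle points of the more downhill steps; this step is of the more downhill half. Taken class by class, 87 classes computed alike: the classes' saddle points lie at a median of 27% in the third with the most downhill median reaction energies (-107.9 kcal/mol to -31.5 kcal/mol), 39% in the middle third, 51% in the third at the uphill end (-9.5 kcal/mol to +39.7 kcal/mol); this step's class, at -43.3 kcal/mol, belongs to the first third; for related steps textbooks know this direction, the more downhill the earlier the saddle point, as the Hammond postulate. In this step's class the bonds have come within 3 points of the class's median in eight of ten or more of the steps: so much to allow for on a next step of the class; less far the more downhill that next step is.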